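Notes to self on this one. Read the groups off first. `C[N-:6][N+:9]#[C:3]C(F)(F)F` has three atoms in a row that matter: C3, N9 and N6. C3 carries a trifluoromethyl group, N6 carries a methyl group and the formal minus charge, and N9 in the middle has the formal plus charge and no substituent. Then the partner, `C[C:5](C1CC1)=[CH2:1]`. C5 carries a methyl group and a cyclopropyl group and has no hydrogen; C1 is a bare methylene end, and the two are joined by a double bond.

So the two molecules can join in two senses, and each sense closes a five-membered ring by forming two bonds. One sense is `C[N-:6][N+:9]#[C:3]C(F)(F)F.C[C:5](C1CC1)=[CH2:1]>>C[N:6]1[N:9]=[C:3](C(F)(F)F)[C@@:5](C)(C2CC2)[CH2:1]1`: C3-C5 forms and N6-C1 forms. The other is `C[N-:6][N+:9]#[C:3]C(F)(F)F.C[C:5](C1CC1)=[CH2:1]>>C[N:6]1[N:9]=[C:3](C(F)(F)F)[CH2:1][C@:5]1(C)C1CC1`: C3-C1 forms and N6-C5 forms. C5 is the substituted carbon, and the path names say where it lands: the substituted carbon at carbon path bonds it to C3, the substituted carbon at nitrogen path bonds it to N6. In either sense the double bond between C5 and C1 drops to a single bond, and the drawn product has a double bond between C3 and N9.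

What would one guess from the structures alone? The forecaster reasoned that the trifluoromethyl group would drain the first molecule and make it an acceptor. The controlling interaction should then be the filled orbital of the alkene meeting the empty orbital of the other partner. The methyl and cyclopropyl groups were expected to push that filled orbital onto C1, and the empty orbital should be largest at C3. The forecaster reasoned that matching large with large would join C3 to C1 and leave N6 for C5. The forecaster also argued that C5 would meet N6 and its small methyl group more comfortably than C3 and its trifluoromethyl group. The forecaster expected that the substituted carbon at nitrogen path would have the lower barrier, and it guessed how wide the gap would be.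

A word on the energies now: what follows is electronic energy at ωB97M-V/def2-TZVP on geometries from B3LYP-D3(BJ)/def2-SVP in the gas phase, with each barrier counted from the separated molecules, wherever nothing else is named. The blind forecast that the substituted carbon at nitrogen path would have the lower barrier holds: the barrier in electronic energy above the separated molecules at ωB97M-V/def2-TZVP//B3LYP-D3(BJ)/def2-SVP in the gas phase on the substituted carbon at carbon path, 8.2 kcal/mol, is higher than that on the substituted carbon at nitrogen path, 5.9 kcal/mol. On the size of the gap, the blind forecast of 4.0 kcal/mol for the gap by which the substituted carbon at nitrogen path would lie below the other, both barriers taken in electronic energy above the separated molecules at ωB97M-V/def2-TZVP//B3LYP-D3(BJ)/def2-SVP in the gas phase, came out 1.7 kcal/mol too large, which counts as a hit. Putting the two paths side by side, the substituted carbon at nitrogen path is favoured over the substituted carbon at carbon path, of the paths computed, and the barrier in electronic energy above the separated molecules at ωB97M-V/def2-TZVP//B3LYP-D3(BJ)/def2-SVP in the gas phase of the substituted carbon at nitrogen path lies 2.3 kcal/mol below that of the substituted carbon at carbon path.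

Now the saddle points. By bond order is meant the Wiberg bond order in the IAO basis, at B3LYP-D3(BJ)/def2-SVP. At each one N6, N9, C3, C5 and C1 form a ring of five atoms. The transition state is early in both paths.

Take the substituted carbon at carbon path. C3-C5 stands at 25% of its change in bond order at the transition state of the substituted carbon at carbon path, and N6-C1 stands at 22% of its change in bond order. The two forming bonds have made 23% of their change in bond order on average.

Same questions for the substituted carbon at nitrogen path. C3-C1 stands at 24% of its change in bond order at the transition state of the substituted carbon at nitrogen path, and N6-C5 stands at 13% of its change in bond order. The two forming bonds have made 18% of their change in bond order on average.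

Set the two means beside each other: the mean share of their change in bond order that the two forming bonds have made at the transition state of the substituted carbon at carbon path, 23%, and that at the transition state of the substituted carbon at nitrogen path, 18%, are about the same. Next, synchronicity. The synchronicity at the transition state of the substituted carbon at carbon path, 0.94, is larger than that at the transition state of the substituted carbon at nitrogen path, 0.70.

Now the two ring products, `CN1C[C@](C)(C2CC2)C(C(F)(F)F)=N1` and `CN1N=C(C(F)(F)F)C[C@]1(C)C1CC1`. The reaction energy in electronic energy between the separate, relaxed molecules of the two sides at ωB97M-V/def2-TZVP//B3LYP-D3(BJ)/def2-SVP in the gas phase on the substituted carbon at nitrogen path, -74.3 kcal/mol, is lower than that on the substituted carbon at carbon path, -72.5 kcal/mol.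

And a second pair of barriers: the barrier in electronic energy above the separated molecules at B3LYP-D3(BJ)/def2-SVP in the gas phase on the substituted carbon at carbon path, 2.3 kcal/mol, is higher than that on the substituted carbon at nitrogen path, 0.8 kcal/mol.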